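A: On seeing `COC(OC)[C:3]1=[CH:2][CH:7]=[CH:5]C[CH2:8]1` beside `COC(OC)C1=CCCC=C1`, the forecaster thought of a hydrogen shift across the diene of the ring.

B: Let us read the atoms off the drawing before we go on. Which hydrogen moves, and between which carbons?

A: H8 stands on C8, a saturated ring carbon next to C3. C3 carries the dimethoxymethyl group. The diene runs through C3, C2, C7 and C5. In the labelled reaction `COC(OC)[C:3]1=[CH:2][CH:7]=[CH:5]C[CH2:8]1>>COC(OC)[C:3]1=[CH:8]C[CH2:5][CH:7]=[CH:2]1` the bond H8-C8 breaks and H8-C5 forms. C8-C3 rises to a double bond and so does C2-C7. C3-C2 drops to a single bond, and C7-C5 drops to a single bond as well.

B: The ring as drawn has six atoms, and the acetal group stays where it is. What did the forecaster make of that group?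

A: The forecaster mistakenly took the group, which stands on C3 right next to C8, to be remote from the migrating hydrogen, and reasoned that it should push the shift in neither direction. It reasoned that the carbon giving up the hydrogen and the carbon receiving it are ring positions of the same kind. The two sides of the reaction should therefore be close in energy, and the transition state was expected to be central.

B: And the two partial bonds to H8?

A: The forecaster expected both to be stretched beyond a normal bond between carbon and hydrogen, and it thought that they would be close to each other in length. The forming one was guessed to be the slightly longer of the two.

B: What about the height of the barrier?

A: The forecaster argued that a strong bond to hydrogen has to be given up, and it thought that the new bond and the cyclic delocalisation would repay this only in part. The barrier should then be a high one for a thermal reaction.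

B: Then on to the calculation, geometry to begin with. Where does H8 start, and where does it end?

A: The optimised path has H8-C8 measuring 1.11 Å at the reactant end of the path, and it closes with H8-C5 measuring 1.11 Å at the product end of the path.

B: And at the saddle point, on the side of C5?

A: There the calculation finds H8-C5 measuring 1.53 Å at the transition state. On that distance, the forecast of 1.45 Å for H8-C5 was 0.08 Å too short, which counts as a hit.

B: Now the bond that is given up.

A: The same structure shows H8-C8 measuring 1.52 Å. The forecast of 1.42 Å for H8-C8 was 0.10 Å too short, which counts as a hit.

B: How far have the bond orders come? State the convention for them, please.

A: Here the charges are IAO charges and the bond orders are of Wiberg's kind, in the IAO basis, at B3LYP-D3(BJ)/def2-SVP. By that count H8-C5 has covered 46% of the way to its product bond order at the transition state, and H8-C8 has covered 53% of the way to its product bond order. For the pair, the two forming and breaking bonds have made 50% of their change in bond order on average.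

B: And the carbon skeleton?

A: Around the diene one meets C8-C3 with a bond order of 1.37, C3-C2 with a bond order of 1.41 and C2-C7 with a bond order of 1.46. The remaining one is C7-C5 with a bond order of 1.39. Along the path the bonds change in one stage.

B: Where does that place the saddle point between the two ends?

A: As to its position, the blind forecast that the transition state would be central holds: this is a central transition state.

B: The energies remain. Which convention applies?

A: For all of them the level is PBE0-D3(BJ)/def2-SVP//B3LYP-D3(BJ)/def2-SVP in the gas phase and the energies are given in free energy (low modes after Grimme, 1 atm), unless something else is named; a barrier is counted from the reactant at its lowest located minimum. Between the two sides there is a -0.5 kcal/mol reaction energy in free energy (low modes after Grimme, 1 atm) between the separate, relaxed molecules of the two sides at PBE0-D3(BJ)/def2-SVP//B3LYP-D3(BJ)/def2-SVP in the gas phase.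

B: How high is the climb?

A: The computed profile has a barrier in free energy (low modes after Grimme, 1 atm) above the reactant at its lowest located minimum at PBE0-D3(BJ)/def2-SVP//B3LYP-D3(BJ)/def2-SVP in the gas phase that comes to 38.3 kcal/mol. For this height, the blind forecast of 36.0 kcal/mol for the barrier in free energy (low modes after Grimme, 1 atm) above the reactant at its lowest located minimum at PBE0-D3(BJ)/def2-SVP//B3LYP-D3(BJ)/def2-SVP in the gas phase was 2.3 kcal/mol too low.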